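The bonds to make in `N#CC/[CH:9]=[S+:6]/[O-:2].COC(=O)[C:5]#[C:8]C(F)(F)F>>COC(=O)[C:5]1=[C:8](C(F)(F)F)[C@H:9](CC#N)[S:6][O:2]1` are C9-C8 and O2-C5, and no bond breaks outright: C9-S6 drops to a single bond and C8-C5 drops to a double bond.

Note to self, who is who. The molecule `N#CC/[CH:9]=[S+:6]/[O-:2]` is a chain of three heavy atoms, C9, S6 and O2, with a double bond between C9 and S6, a formal positive charge on S6 and a formal negative charge on O2. C9 carries one hydrogen and a methylene group, and that methylene carries the cyano group. The alkyne `COC(=O)[C:5]#[C:8]C(F)(F)F` has its triple bond between C5 and C8: C5 bears the methyl ester group and C8 bears the trifluoromethyl group.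

Which end of the alkyne meets which end of the chain? The product `COC(=O)[C:5]1=[C:8](C(F)(F)F)[C@H:9](CC#N)[S:6][O:2]1` answers that: C9 is joined to C8, the carbon with the trifluoromethyl group, and O2 is joined to C5, the carbon with the ester group. Walking round its ring gives C5, C8, C9, S6, O2 and back to C5, so the product is a five-membered ring. The one double bond of that ring is C8-C5. S6 and O2 carry no formal charge in the drawn product, and C9 is now a stereocentre bearing hydrogen, the cyanomethyl side chain, C8 and S6.

Both new bonds belong to the same step, and at the saddle point C5, C8, C9, S6 and O2 form a ring of five atoms. What remains is the height of that saddle point.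

Each number in a solvent rests on single points at the gas-phase geometries, in electronic energy at B3LYP-D3(BJ)/def2-SVP, and is set against the gas phase; the barrier is counted from the complex of the two partners; up to 0.5 kcal/mol counts as about the same. The calculation gives the step a barrier of 14.7 kcal/mol in the gas phase. For acetonitrile, the conductor-like model lowers the barrier by 0.1 kcal/mol; SMD lowers it by 0.1 kcal/mol: both count as about the same as in the gas phase. For toluene, the conductor-like model lowers the barrier by 0.1 kcal/mol; SMD lowers it by 0.1 kcal/mol: both count as about the same as in the gas phase. Acetonitrile and toluene leave the barrier about where the other does, 0.0 kcal/mol apart, both in the conductor-like model. Charges are IAO charges.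

The labelled atoms are C9, S6 and O2 of the three-atom chain and C5 and C8 of the alkyne: C9-C8 and O2-C5 form at them, C9-S6 drops to a single bond, C8-C5 drops to a double bond, and S6-O2 is drawn single on both sides.

The labelled atoms bear 0.27 e less charge, whatever its sign, at the transition state than at the reactant end of the path. Take 100 steps computed alike whose labelled atoms bear over 0.10 e less charge, signs aside, at the transition state: acetonitrile in the conductor-like model lowers the barrier in 31 of them, leaves it about the same in 35 and raises it in 34; this step is among the 35 with about the same barrier; in SMD acetonitrile leaves this step's barrier about the same.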